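At the reactant end of the path no bond has started to change, and two molecules are drawn. One is `[CH2:6]=[N+:9]=[N-:7]`: a methylene end, C6, is doubly bonded to N9, which carries the formal plus charge and is doubly bonded in turn to the terminal N7, which carries the formal minus charge. The other is `C[C:2]#[C:4]c1ccccc1Cl`: C2 and C4 are joined by a triple bond, C2 bears a methyl group, and C4 bears a chlorophenyl ring with the chlorine on the ring carbon next to the point of attachment.

The reaction as drawn is `[CH2:6]=[N+:9]=[N-:7].C[C:2]#[C:4]c1ccccc1Cl>>C[C:2]1=[C:4](c2ccccc2Cl)[CH2:6][N:9]=[N:7]1`. As drawn, from left to right, this step is a 1,3-dipolar cycloaddition of a diazo compound to an alkyne. The product holds a five-membered ring of three carbons and two nitrogens. Read by its labels, C2 is joined to C4, C4 to C6, C6 to N9, N9 to N7, and N7 back to C2. Two bonds form. C6-C4 is a new bond, and it joins the methylene end to the alkyne carbon that bears the chlorophenyl ring. N7-C2 is a new bond, and it joins the terminal nitrogen to the alkyne carbon that bears the methyl group. C6-N9 drops to a single bond. C4-C2 is drawn as a triple bond on the left and as a double bond on the right.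

To follow these atoms along the path, two conventions are needed. Unless something else is named, an energy here is an electronic energy at B3LYP-D3(BJ)/def2-SVP in the gas phase and a barrier is counted from the complex of the two partners. By bond order is meant the Wiberg bond order in the IAO basis, by charge the IAO charge.

How far apart are C6 and C4, and N7 and C2, partway up the climb, and what energy does the path have there? The point at 25% of the stretch of the path in which the bonds change has an electronic energy at B3LYP-D3(BJ)/def2-SVP in the gas phase of 19.7 kcal/mol above the complex of the two partners, with 2.34 Å for C6-C4 (bond order 0.21), 2.35 Å for N7-C2 (0.19).

Where does the transition state lie? The transition state is reached at 32% of the stretch of the path in which the bonds change.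

How far have the bond changes come there? Judged by how far the bond changes have come at the transition state, 27% on average (under 40% early, over 60% late), the transition state is early; the per cent of the stretch says where it lies on the way, which is another measure.

How high is the barrier? The calculation finds a barrier that comes to 20.4 kcal/mol above the complex of the two partners, in electronic energy at B3LYP-D3(BJ)/def2-SVP in the gas phase. Beside it stands a barrier that comes to 21.5 kcal/mol above the complex of the two partners, in electronic energy at ωB97M-V/def2-TZVP//B3LYP-D3(BJ)/def2-SVP in the gas phase.

Along the path the bonds change in one stage.

What do C6-C4 and N7-C2 look like on the other side of the saddle point, and where does the energy stand there? The point at 74% of the stretch of the path in which the bonds change has an electronic energy at B3LYP-D3(BJ)/def2-SVP in the gas phase of 10.4 kcal/mol below the complex of the two partners, with 1.71 Å for C6-C4 (bond order 0.87), 1.87 Å for N7-C2 (0.76). The point at 74% of that stretch is not the path's end: its energy stands 36.2 kcal/mol above the minimum at the product end of the path. The calculation gives a reaction energy of -46.6 kcal/mol between the minima at the two ends of the path, in electronic energy at B3LYP-D3(BJ)/def2-SVP in the gas phase.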